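Start with what sits on the reacting atoms. The diene is `C[C:3]1=[CH:5][CH:9]=[CH:8]C1`, a five-membered ring whose diene carbons run C3, C5, C9, C8; C3 carries a methyl group, C8 carries only hydrogen, and a ring methylene joins the two ends. The partner is `[CH2:7]=[CH:4]C(=O)C(F)(F)F`: C7 is a bare methylene end, C4 bears the ketone carbonyl, and behind that carbonyl stands a trifluoromethyl group. Labelled, the whole step is `C[C:3]1=[CH:5][CH:9]=[CH:8]C1.O=C(C(F)(F)F)[CH:4]=[CH2:7]>>C[C@@:3]12C[C@@H:8]([CH:9]=[CH:5]1)[C@H:4](C(=O)C(F)(F)F)[CH2:7]2`. C3-C7 forms and C8-C4 forms. C5-C9 rises to a double bond. C3-C5 drops to a single bond, C9-C8 drops to a single bond, and C7-C4 drops to a single bond. The reacting atoms make a ring of six at the saddle point, and the path in my notes is the exo one, with the ketone carbonyl s-cis to the C7-C4 double bond.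

What would one say without numbers? The forecaster reasoned that the trifluoromethyl ketone group pulls electron density out of the alkene, so that the gap between the filled diene orbital and the empty alkene orbital should be small. It reasoned that the methyl group on C3 should help as a mild donor. A low barrier was therefore expected. The forecaster argued that turning two pi bonds into two sigma bonds should release a lot of energy.

Convention before any number: barriers are counted from the separated molecules; unless something else is named they are given in electronic energy, in the gas phase, at ωB97M-V/def2-TZVP//B3LYP-D3(BJ)/def2-SVP. For the saddle point the calculation finds a 9.0 kcal/mol barrier in electronic energy above the separated molecules at ωB97M-V/def2-TZVP//B3LYP-D3(BJ)/def2-SVP in the gas phase. On the barrier, the blind forecast of 11.0 kcal/mol for the barrier in electronic energy above the separated molecules at ωB97M-V/def2-TZVP//B3LYP-D3(BJ)/def2-SVP in the gas phase came out 2.0 kcal/mol too high, which counts as a hit. The product side comes out with a reaction energy in electronic energy between the separate, relaxed molecules of the two sides at ωB97M-V/def2-TZVP//B3LYP-D3(BJ)/def2-SVP in the gas phase that comes to -31.2 kcal/mol. The blind forecast of -34.0 kcal/mol for the reaction energy in electronic energy between the separate, relaxed molecules of the two sides at ωB97M-V/def2-TZVP//B3LYP-D3(BJ)/def2-SVP in the gas phase came out 2.8 kcal/mol too low.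

Now the same saddle point in other kinds of energy. Zero-point energy is the vibrational energy that a molecule keeps even in its lowest vibrational state. With it included I get an 11.1 kcal/mol barrier in electronic energy with zero-point energy above the separated molecules at ωB97M-V/def2-TZVP//B3LYP-D3(BJ)/def2-SVP in the gas phase. Next on the ladder stands a 10.2 kcal/mol barrier in enthalpy above the separated molecules at ωB97M-V/def2-TZVP//B3LYP-D3(BJ)/def2-SVP in the gas phase. Then comes a 24.9 kcal/mol barrier in free energy (harmonic, 1 atm) above the separated molecules at ωB97M-V/def2-TZVP//B3LYP-D3(BJ)/def2-SVP in the gas phase. Treating the low modes differently leaves a 25.4 kcal/mol barrier in free energy (low modes after Grimme, 1 atm) above the separated molecules at ωB97M-V/def2-TZVP//B3LYP-D3(BJ)/def2-SVP in the gas phase. Changing the standard state of the harmonic value yields a 23.0 kcal/mol barrier in free energy (harmonic, 1 M) above the separated molecules at ωB97M-V/def2-TZVP//B3LYP-D3(BJ)/def2-SVP in the gas phase.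

Last point: from where to count. The two partners form a complex on the way in, and that complex is a second possible zero. Counted from it, the computed value is a 14.4 kcal/mol barrier in electronic energy above the complex of the two partners at ωB97M-V/def2-TZVP//B3LYP-D3(BJ)/def2-SVP in the gas phase.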